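The reaction as drawn places an acetyl group, two methyl groups and a furan ring on the reacting atoms: `C[C:6](=O)[N:9](C)/[C:3](C)=[N:8]/c1ccoc1>>C[C:6](=O)[N:8](c1ccoc1)/[C:3](C)=[N:9]/C`. As drawn, from left to right, this step is a 1,3-shift of an acyl group between the two nitrogens of an amidine.

What does each reacting atom carry in the reactant? C6 is the carbonyl carbon of the acetyl group. It holds a methyl group and a doubly bonded oxygen, and its third bond runs to N9. N9 has three single bonds: to C6, to C3 and to a methyl group. C3 is the central carbon of the amidine. It holds a methyl group of its own, the single bond to N9 and a double bond to N8. N8 has two neighbours, C3 and a carbon of the furan ring. That ring carbon has no bond to the ring oxygen; one ring carbon lies between the two.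

Which bonds change? The C6-N8 bond forms and the C6-N9 bond breaks. The N9-C3 bond rises to a double bond, and the C3-N8 bond drops to a single bond.

What is new in the product? N8 now bears the acetyl group beside the furan ring and C3, with three single bonds. N9 now bears its methyl group and the double bond to C3.

What do the two sides share? The five-membered furan ring, with its one oxygen, is drawn alike on both sides, and so are the carbonyl of the acetyl group and the methyl group on C3. Reactant and product are isomers, and both are drawn neutral.

Barriers from the reactant at its lowest located minimum, in electronic energy, in the gas phase, on geometries optimised at B3LYP-D3(BJ)/def2-SVP. Between B3LYP/def2-SVP and B3LYP-D3(BJ)/def2-SVP this step's barrier moves by +0.1 kcal/mol: from 30.8 kcal/mol to 30.9 kcal/mol. That move has a median of -0.2 kcal/mol in its class (68 steps computed alike) and runs from -1.0 kcal/mol to +0.8 kcal/mol in eight of ten: this step lies inside that span. Between B3LYP/def2-SVP and B3LYP-D3(BJ)/def2-SVP the class's median move is small, -0.2 kcal/mol: on a next step of this class computed alike it is the allowance that counts: 1.0 kcal/mol around the barrier at B3LYP/def2-SVP with the median added, as in eight of ten or more of these steps. For this step too the sum came within the allowance: 30.6 kcal/mol, 0.3 kcal/mol from its barrier at B3LYP-D3(BJ)/def2-SVP; without the median added the miss is 0.1 kcal/mol; this step is itself among the 68 steps counted.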